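`N[CH:1]=[O:9].C=[CH:8][NH2:2]`

Four reacting atoms, C1, N2, C8 and O9, make up the ring at the saddle point of this step, and the reaction as drawn shows each of them in its molecule: `N[CH:1]=[O:9].C=[CH:8][NH2:2]>>C=[CH:8][O:9][CH:1](N)[NH2:2]`. In this step a carbon-nitrogen bond forms, a carbon-oxygen bond forms, a carbon-nitrogen bond breaks and a carbon-oxygen double bond becomes a single bond; the steps of its class, steps that start from two molecules, taken from a public data set and computed anew, all share this pattern of bonds between the same elements. The class takes in which changing bonds share an atom and leaves out all else in a structure; in size the members go up to 10 non-hydrogen atoms. Which molecules react here? One is formamide, `N[CH:1]=[O:9]`, and the other is vinylamine, `C=[CH:8][NH2:2]`. What does each reacting atom carry as drawn? In formamide, C1 carries a hydrogen and an amino group, and it has a double bond to O9. O9 has no other partner. In vinylamine, C8 carries a hydrogen and the nitrogen N2, and it has a double bond to a methylene end. N2 carries two hydrogens. Which bonds are new? C1-N2 forms, and O9-C8 forms. Which bonds give way? N2-C8 breaks, and C1-O9 drops to a single bond. What do you have at the end? The product is `C=[CH:8][O:9][CH:1](N)[NH2:2]`, one molecule in which O9 links C1 and C8. C1 now bears two amino groups, a hydrogen and O9, while C8 bears O9, a hydrogen and the double bond to the methylene end. Both barriers count from the separated molecules, at B3LYP-D3(BJ)/def2-SVP, with geometries and harmonic frequencies of that level, as ideal gases at 298.15 K and 1 atm each; in this class two molecules meet at the saddle point. A Gibbs free energy of activation adds to the electronic barrier the changes in zero-point energy, thermal enthalpy and, times minus the temperature, entropy. A correction of +13.7 kcal/mol leads from this step's barrier of 64.3 kcal/mol in electronic energy to 78.0 kcal/mol in free energy. Two molecules become one unit at the saddle point, so free motion turns into vibration: the entropy term alone comes to +13.2 kcal/mol. 120 steps counted for the class: a median correction of +14.0 kcal/mol, four in five between +11.8 kcal/mol and +15.4 kcal/mol; this step's correction lies inside that range. With only the electronic barrier of a further step in hand: add 14.0 kcal/mol, keep 2.2 kcal/mol as margin; at least four of five counted steps lay inside. Tried on this step: 64.3 kcal/mol and 14.0 kcal/mol add up to 78.3 kcal/mol; the calculation gives 78.0 kcal/mol: 0.3 kcal/mol off, inside the margin.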